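At the saddle point of this step, who holds the hydrogen and who holds the acyl carbon?

I begin with the drawing: `[C@H]12[C@H](C(=O)OC)[C@@]34C[C@](CC[C@H]3[C@]13C=C[C@H](O)[C@]2(C(=O)O3)C)(O)C([C@H]4[OH:7])=C.C([C:4](=O)[n+:2]1ccc(cc1)N1CCCC1)(C)C.C(C)(=O)[O-:5]>>[C@@]123[C@H]([C@@]45[C@@H]([C@@](C(=O)O5)(C)[C@@H](O)C=C4)[C@@H]1C(=O)OC)CC[C@@](C3)(O)C(=C)[C@H]2[O:7][C:4](=O)C(C)C.O=C(C)[OH:5].c1cc(N2CCCC2)cc[n:2]1`

The change drawn is an acyl transfer from an acyl pyridinium ion to an alcohol, with a carboxylate taking the proton.

Now I read the atoms. O7 is a hydroxyl oxygen, and it carries H7. Its carbon stands next to the ring carbon that bears the methylene group. On its other side stands a ring carbon with no hydrogen. The substrate holds two further hydroxyl groups, and neither changes in this step. C4 is the carbonyl carbon of the isobutyryl group. It bears an isopropyl group and a carbonyl oxygen, and it is bonded to N2. N2 is the ring nitrogen of the six-membered ring and carries the formal positive charge. The pyrrolidine ring is attached at the ring carbon opposite N2. O5 is an acetate oxygen with the formal negative charge.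

Now the bonds. O7-C4 forms. C4-N2 breaks. O7-H7 breaks. H7-O5 forms. In the products O7 carries the isobutyryl group, O5 carries the former H7, and N2 is neutral.

That gives me two questions. How long are the two bonds at C4 in the saddle point? How long are the two bonds at H7?

I take C4. In the calculation I find C4-N2 of length 1.47 Å in the path's first minimum. Beside it stands C4-N2 at 1.53 Å in the transition structure, with O7-C4 measuring 1.92 Å in the transition state.

Now H7. The computed reactants have O7-H7 measuring 0.99 Å in the path's first minimum. Next to that comes O7-H7 at 1.19 Å at the transition state, with an H7-O5 length of 1.23 Å in the transition state.

Lengths alone do not finish the picture for me. I add one more measure: GFN2-xTB gave the bond orders, of Wiberg's kind. At C4 I read C4-N2 with a bond order of 0.81 in the transition structure and O7-C4 with a bond order of 0.35. At H7 I read O7-H7 with a bond order of 0.42 and H7-O5 with a bond order of 0.40.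

How high is the barrier, and where does the step come out? Now the energy: barriers are counted from the minimum on the reactant side, as gas-phase electronic energy; at the reactant end the molecules lie together as a single complex. Behind geometries and energies stands a neural network potential, OrbMol v2. The potential was trained to match ωB97M-V/def2-TZVPD. Every electronic energy includes a correction from a small network trained on like steps at the potential's target DFT level. The calculation shows a 9.2 kcal/mol barrier. For the step as a whole, I read a -15.3 kcal/mol reaction energy, between the minima at either end, the products staying together as one complex. Only one starting conformer and arrangement of the partners was followed. Electronic energies hold no zero-point energy, while a hydrogen moves in this step. At the end of this path the pyridine has left the carbon; a shallow tetrahedral adduct on the way is not ruled out at the reference level.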